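`CC(C)(C)[CH2:8]/[CH:11]=[CH:2]\[CH:4]=[CH:10]/[CH:9]=[CH2:6]>>CC(C)(C)/[CH:8]=[CH:11]/[CH:2]=[CH:4]\[CH:10]=[CH:9]/[CH3:6]`

`FC(F)(F)c1ccc([CH2:8]/[CH:11]=[CH:2]\[CH:4]=[CH:10]/[CH:9]=[CH2:6])cc1>>FC(F)(F)c1ccc(/[CH:8]=[CH:11]/[CH:2]=[CH:4]\[CH:10]=[CH:9]/[CH3:6])cc1`

Each of the two reactions drawn here, read from left to right, is a [1,7]-sigmatropic hydrogen shift.

The single change between the two structures is the group on C8: a tert-butyl group in the tert-butyl member, a 4-(trifluoromethyl)phenyl group in the 4-(trifluoromethyl)phenyl member. The rest of the reactant is common to both. It is an open chain of seven carbons, running C8, C11, C2, C4, C10, C9, C6, with three conjugated double bonds, C11-C2, C4-C10 and C9-C6, of which the two inner ones are drawn cis. C8 is a saturated carbon that carries H8 and the varied group, and C6 is the methylene end of the chain.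

In both reactions one bond breaks, H8-C8, and one bond forms, H8-C6. C8-C11, C2-C4 and C10-C9 each rise to a double bond, while C11-C2, C4-C10 and C9-C6 each drop to a single bond. The varied group sits directly on C8, an atom of the breaking bond, at the opposite end of the chain from C6. In the tert-butyl member it is joined to C8 through a quaternary carbon with three methyl groups; in the 4-(trifluoromethyl)phenyl member, through a benzene ring that has the trifluoromethyl group para to C8. Each product is again an open chain with three conjugated double bonds: C6 has become a methyl end holding the former H8, and C8 is an alkene carbon that keeps the varied group. C8-C11 is drawn trans, C2-C4 and C10-C9 cis.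

Which barrier is the lower is said only for gaps over 1.0 kcal/mol; one set of geometries, from the gas phase, serves both media; the kind of energy and the level stay the same throughout: electronic energy, at B3LYP-D3(BJ)/def2-SVP; either member's barrier starts from the reactant at its lowest located minimum. In the gas phase the barrier is 21.4 kcal/mol for the tert-butyl member and 18.1 kcal/mol for the 4-(trifluoromethyl)phenyl member; the 4-(trifluoromethyl)phenyl member's is the lower by 3.3 kcal/mol. The tert-butyl member's barrier stands at 21.6 kcal/mol and the 4-(trifluoromethyl)phenyl member's at 18.5 kcal/mol in a conductor-like polarizable continuum model of toluene: the two lie 3.1 kcal/mol apart, and the 4-(trifluoromethyl)phenyl member has the lower barrier. The tert-butyl member's barrier moves by +0.2 kcal/mol from the gas phase to the conductor-like model of toluene, the 4-(trifluoromethyl)phenyl member's by +0.4 kcal/mol; taken as the 4-(trifluoromethyl)phenyl member's barrier less the tert-butyl member's, the gap is -3.3 kcal/mol in the gas phase and -3.1 kcal/mol in the conductor-like model of toluene, a move of 0.2 kcal/mol. For the 164 pairs counted in this class, which 66 reactions make up, a gap moves by 0.1 kcal/mol in the median where a barrier moves by 0.3 kcal/mol (sizes alone), and by 0.3 kcal/mol or less in eight pairs of ten; counted over the 102 pairs whose gap is called in the gas phase: the same order in the conductor-like model of toluene in 98, the other order in none, too close to call in 4; this pair is among those counted. When a further pair of the class is taken up, the gap in the conductor-like model of toluene is estimated as the gap in the gas phase, plus or minus 0.3 kcal/mol in eight cases of ten; the barriers themselves move at least twice as far: 0.3 kcal/mol in the median against 0.1 kcal/mol; how true the continuum model is lies outside these numbers. The gap of this pair moves by 0.2 kcal/mol, which lies within the 0.3 kcal/mol that covers eight cases of ten; the 4-(trifluoromethyl)phenyl member has the lower barrier in the gas phase and in the conductor-like model of toluene alike: the order holds.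

How often such an estimate holds was counted on some computed cases of the class; for further cases it may hold less often.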